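Notes on the two ways these partners can add. Start with what the drawing shows. One molecule is `C[N-:1][N+:3]#[C:9]C(F)(F)F`: N1 bears a methyl group and a negative formal charge, N3 in the middle bears a positive formal charge, and C9, triple-bonded to N3, bears a trifluoromethyl group. The other is `CC(=O)N(C)C[C:7]#[CH:4]`: C7 and C4 share a triple bond, C4 carries just its hydrogen, and C7 carries a methylene group that leads to an amide nitrogen. That nitrogen has a methyl group and an acetyl group on it.

The chain N1, N3, C9 has two ends to offer, and the triple bond has two carbons to receive them. Each end bonds to one carbon, two bonds form on either path, and a five-membered ring closes.

Now the fork. On the substituted carbon at carbon path, `C[N-:1][N+:3]#[C:9]C(F)(F)F.CC(=O)N(C)C[C:7]#[CH:4]>>CC(=O)N(C)C[c:7]1[c:9](C(F)(F)F)[n:3][n:1](C)[cH:4]1`, C9-C7 forms and N1-C4 forms, which ends at `CC(=O)N(C)C[c:7]1[cH:4][n:1](C)[n:3][c:9]1C(F)(F)F`. In that ring the carbon carrying the trifluoromethyl group sits next to the carbon carrying the methylene group, and the methylated N1 is bonded to the carbon with the hydrogen. On the substituted carbon at nitrogen path, `C[N-:1][N+:3]#[C:9]C(F)(F)F.CC(=O)N(C)C[C:7]#[CH:4]>>CC(=O)N(C)C[c:7]1[n:1](C)[n:3][c:9](C(F)(F)F)[cH:4]1`, C9-C4 forms and N1-C7 forms, which ends at `CC(=O)N(C)C[c:7]1[cH:4][c:9](C(F)(F)F)[n:3][n:1]1C`. In that ring the carbon with the methylene group sits next to the methylated N1, and the carbon with the hydrogen lies between C7 and C9.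

Which branch should have the lower barrier, going by the structures alone? The forecaster reasoned that the trifluoromethyl group would make the molecule with C9 a fairly electrophilic partner. It reasoned that the decisive interaction would be between the filled orbital of the triple bond and the empty orbital of that partner. It thought that the empty orbital would have its largest coefficient on C9. The forecaster assumed that the filled orbital would have its larger coefficient on C4. It reasoned that the substituent on C7 would polarize density toward that end. Matching the large coefficients should pair C9 with C4 and N1 with C7. The forecaster argued that this pairing would keep the trifluoromethyl group away from the methylene substituent on C7. The forecaster expected that the substituted carbon at nitrogen path would have the lower barrier.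

What follows is electronic energy at ωB97M-V/def2-TZVP on geometries from B3LYP-D3(BJ)/def2-SVP in the gas phase, with each barrier counted from the separated molecules, wherever nothing else is named. The blind forecast that the substituted carbon at nitrogen path would have the lower barrier does not hold: the barrier in electronic energy above the separated molecules at ωB97M-V/def2-TZVP//B3LYP-D3(BJ)/def2-SVP in the gas phase on the substituted carbon at nitrogen path, 6.6 kcal/mol, and that on the substituted carbon at carbon path, 6.8 kcal/mol, are about the same. Put as a gap, the barrier in electronic energy above the separated molecules at ωB97M-V/def2-TZVP//B3LYP-D3(BJ)/def2-SVP in the gas phase of the substituted carbon at carbon path and that of the substituted carbon at nitrogen path lie 0.2 kcal/mol apart, which counts as about the same. For the pair of paths, the substituted carbon at nitrogen path and the substituted carbon at carbon path lie too close to name a winner.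

Next, the transition states themselves. At each one the reacting atoms form a ring of five atoms: N1, N3, C9 and the two carbons of the triple bond. A note on bookkeeping: the bond orders are of Wiberg's kind, in the IAO basis, at B3LYP-D3(BJ)/def2-SVP.

How far have the forming bonds come? Take C9-C7 and N1-C4. C9-C7 has covered 16% of the way to its product bond order at the transition state of the substituted carbon at carbon path, and N1-C4 has covered 14% of the way to its product bond order. C9-C7 and N1-C4 are about equally far along at the transition state of the substituted carbon at carbon path. On average the two forming bonds stand at 15% of their change in bond order at the transition state of the substituted carbon at carbon path.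

Then C9-C4 and N1-C7. C9-C4 has covered 17% of the way to its product bond order at the transition state of the substituted carbon at nitrogen path, and N1-C7 has covered 11% of the way to its product bond order. On average the two forming bonds stand at 14% of their change in bond order.

Set side by side, the mean share of their change in bond order that the two forming bonds have made at the transition state of the substituted carbon at nitrogen path, 14%, and that at the transition state of the substituted carbon at carbon path, 15%, are about the same. As for position along the reaction, the transition state is early in both paths. How evenly do the two new bonds share the change? The synchronicity at the transition state of the substituted carbon at carbon path, 0.94, is larger than that at the transition state of the substituted carbon at nitrogen path, 0.81.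

On to the two products, the reaction energy in electronic energy between the separate, relaxed molecules of the two sides at ωB97M-V/def2-TZVP//B3LYP-D3(BJ)/def2-SVP in the gas phase on the substituted carbon at nitrogen path, -121.9 kcal/mol, and that on the substituted carbon at carbon path, -121.3 kcal/mol, are about the same.

Last, the barriers from the geometry calculations: the barrier in electronic energy above the separated molecules at B3LYP-D3(BJ)/def2-SVP in the gas phase on the substituted carbon at nitrogen path, 1.8 kcal/mol, and that on the substituted carbon at carbon path, 2.0 kcal/mol, are about the same.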